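`Clc1c[cH:5][c:4](-[c:9]2c3c(CCCC3=O)[n:10][n:1]2-[c:2]2[cH:8]ccc[c:7]2[F:6])cc1Cl`

I start with the fluorinated benzene ring on N1, the part that moves. `Clc1c[cH:5][c:4](-[c:9]2c3c(CCCC3=O)[n:10][n:1]2-[c:2]2[cH:8]ccc[c:7]2[F:6])cc1Cl` The bond N1-C2 ties that ring to a pyrazole ring, and the pyrazole is fused to a cyclic ketone. A dichlorophenyl ring hangs from C9 through C4. No bond forms or breaks: this is the passage of two linked aromatic rings through a common plane. I want numbers to test my reading of the drawing. The source of both geometries and energies is the neural network potential OrbMol v2. I go around the bond first. Around N1-C2, C7 bears a fluorine, C8 bears a hydrogen, C9 bears an aryl ring and N10 is bare. Going through the plane brings C9 past C8 and N10 past C7. I keep my eye on H8 and F6 along this route. Only this passage was computed, not the one that brings C9 past C7.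

The forecaster looked only at the drawing and the motion. The forecaster saw two very unequal neighbours for the fluorinated ring: bare N10 with only a lone pair, and C9 carrying the bulky dichlorophenyl ring. The forecaster reasoned that the ring could not lie flat at the start, as the aryl group filled the space beside it, and that conjugation across N1-C2 lost out to the crowding, with fluorine lone pair repulsion against N10 adding further twist. In the flat form, the forecaster pictured H8 pressing into C4 and the face of the dichlorophenyl ring, which turned toward perpendicular while the angles at N1 and C9 splayed outward. Fluorine meeting the nitrogen lone pair seemed to the forecaster to cost little sterically, though it added some electrostatic repulsion, and regained conjugation offset part of the penalty. The forecaster concluded that the barrier was modest, set mainly by the H8 contact with the aryl group and secondarily by the fluorine-nitrogen repulsion.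

I follow the motion first. The twist about N1-C2 goes from about 70° before the turn to 0° at the saddle and to about 65° after the turn. For the twist at the start the forecast came to 58°, about 12° too narrow. The torsion angle C9-N1-C2-C7 is 180° at the saddle point. Then I check the geometry at the hinge. N1-C2 moves from 1.42 Å before the turn to 1.43 Å in the transition state and to 1.42 Å after the turn. The angle C9-N1-C2 runs from 127° before the turn to 130° at the saddle and to 127° after the turn. I go to the contacts on each edge. Where C9 passes C8, the nearest approach is C4···H8 at 2.25 Å. On the edge where N10 faces C7, the closest contact at the transition state is N10···F6 at 2.56 Å. I look past the moving ring. A turn about C9-C4 comes with the motion. Now the energies. The potential approximates ωB97M-V in def2-TZVPD. I set my scale. Barriers start from the starting form, as gas-phase electronic energy. The passage carries a 9.5 kcal/mol barrier. One initial conformer stands behind the barrier. Then I take the other energy. The end minus the start is 0.4 kcal/mol, too little to call one the lower. I end on the forecast. The guess for the barrier, 6.5 kcal/mol, proved 3.0 kcal/mol too low.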